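The ring of atoms in which the bonds change at the saddle point of this step has five members, and the labels of the reaction as drawn pick them out: `[CH:6]#[N+:8][O-:2].CCS(=O)(=O)[C:5]#[N:1]>>CCS(=O)(=O)[c:5]1[o:2][n:8][cH:6][n:1]1`. As drawn, from left to right, this step is a 1,3-dipolar cycloaddition of a nitrile oxide to a nitrile.

The five atoms are C6, N8 and O2 of the one molecule and C5 and N1 of the other. The nitrile oxide `[CH:6]#[N+:8][O-:2]` is the plainest of its kind: C6 carries one hydrogen and is joined by a triple bond to N8, and N8 is joined to O2. N8 bears the positive formal charge, O2 the negative one, and hydrogen on C6 is the one substituent of this molecule. The nitrile `CCS(=O)(=O)[C:5]#[N:1]` has a triple bond between C5 and N1. N1 is the terminal atom and carries nothing. C5 carries an ethylsulfonyl group, attached through its sulfur, so the atom next to C5 outside the reacting set is a sulfur that also holds two oxygens and an ethyl chain.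

Two bonds form between the molecules. C6-N1 forms and joins the hydrogen-bearing carbon of the nitrile oxide to the nitrogen of the nitrile. O2-C5 forms and joins the oxygen of the nitrile oxide to the carbon that carries the sulfonyl group. No bond breaks as drawn, and no atom is lost: the product holds every atom of the two reactants.

The product `CCS(=O)(=O)[c:5]1[n:1][cH:6][n:8][o:2]1` is a five-membered ring of C5, O2, N8, C6 and N1, with one oxygen and two nitrogens in it and no formal charge. Written with alternating single and double bonds, this ring shows what happens to the two triple bonds: C6-N8 drops to a double bond, and N1-C5 drops to a double bond. The link between N8 and O2 is drawn single on both sides. In the ring, C6 stands between N8 and N1 and still carries its hydrogen, and C5 stands between O2 and N1 and still carries the ethylsulfonyl group.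

At B3LYP-D3(BJ)/def2-SVP in the gas phase: electronic energies, counted from the complex of the two partners; a bond's progress is the share made of its change in Wiberg bond order between the path's two ends. 15.5 kcal/mol up to the saddle point, -49.0 kcal/mol from end to end of the path. At the saddle point C6-N1 measures 2.04 Å (bond order 0.32) and O2-C5 measures 2.26 Å (bond order 0.21). At the saddle point the two forming bonds have come 22% of their way on the mean; its class, 59 steps computed alike, has a median of 21%, with eight of ten from 19% to 23%: this step lies at the upper edge of that span, within a point of its end. Of these steps the half with a reaction energy of -52.5 kcal/mol or under has its saddle points at a median of 20%, the other half at 22%: in this class the bonds have come less far at the saddle points of the more downhill steps; this step is of the less downhill half. Its class beside two others computed alike, in the order of their median reaction energies; each gives that median and the median of how far the bonds have come at the saddle points: this step's own class, 59 steps: -52.5 kcal/mol, 21%; 70 steps of the kind a ring closure of an alpha-diazoimine to a 1,2,3-triazole: -21.4 kcal/mol, 20%; 53 steps of the kind a 1,3-dipolar cycloaddition of a diazo compound to a nitrile: -10.0 kcal/mol, 33%. Eight of ten or more of the steps of this step's class keep within 2 points of its median; allow for as much on a next step of the class; less far the more downhill that next step is.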